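In `C[CH2:2]C[C:4](N)=[O:1]>>C[C@H:2]1C[C@@:4]1(N)[OH:1]`, C4 bears an amino group, a methylene group and O1, joined to it by a double bond, while C2, separated from C4 by that methylene carbon, bears a methyl group, H2 and a second hydrogen atom. Steps of two public data sets, computed anew, with the same pattern of forming, breaking and order-changing bonds between the same elements make up its class. The reactant `C[CH2:2]C[C:4](N)=[O:1]` is butanamide, a primary amide with an open chain of four carbons and no ring. C4 and O1 make up its carbonyl group, and C2 and H2 make up one of the carbon-hydrogen bonds on the carbon two bonds away from C4. This molecule is the only reactant of the step, and no second partner enters. The C2-H2 bond breaks and the O1-H2 bond forms, which carries H2 from C2 to O1. In the same step, the C2-C4 bond forms and C4-O1 drops to a single bond. The amino group stays on C4, the methyl group stays on C2, and the unlabelled methylene carbon keeps its bonds to both of these reacting carbons. At the saddle point, C2, C4, O1 and H2 form a ring of four atoms. The product `C[C@H:2]1C[C@@:4]1(N)[OH:1]` is new in its three-membered carbon ring, closed from C2, C4 and the methylene carbon, with a hydroxyl group beside the amino group on C4 and a single hydrogen atom beside the methyl group on C2. Gas phase, electronic energies, barriers from the minimum at the reactant end of the path; the geometries come from B3LYP-D3(BJ)/def2-SVP. This step's barrier reads 83.9 kcal/mol at B3LYP/def2-SVP and 83.4 kcal/mol at B3LYP-D3(BJ)/def2-SVP, a move by -0.5 kcal/mol. In its class, 95 steps computed alike, the same change comes to -0.5 kcal/mol in the median and to between -1.4 kcal/mol and 0.0 kcal/mol in eight of ten: this step lies inside that span. Between B3LYP/def2-SVP and B3LYP-D3(BJ)/def2-SVP the class's median move is small, -0.5 kcal/mol: on a next step of this class computed alike it is the allowance that counts: 0.9 kcal/mol around the barrier at B3LYP/def2-SVP with the median added, as in eight of ten or more of these steps. For this step too the sum came within the allowance: 83.4 kcal/mol, 0.0 kcal/mol from its barrier at B3LYP-D3(BJ)/def2-SVP; with nothing added the two barriers lie 0.5 kcal/mol apart; this step is one of the 95 steps counted.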